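`CC(C)(C)[C+]([CH:7]=[CH2:4])[CH:2]=[CH2:5]>>CC(C)(C)C1=[CH:2][CH2:5][CH2:4][CH+:7]1`

`Clc1ccc([C+]([CH:7]=[CH2:4])[CH:2]=[CH2:5])cc1>>Clc1ccc(C2=[CH:2][CH2:5][CH2:4][CH+:7]2)cc1`

The pair shown is made of two reactions of a single class: from left to right as drawn, a 4 pi electrocyclic ring closure of a pentadienyl cation each time.

One group is exchanged between the two drawings: the tert-butyl member carries a tert-butyl group at the spot where the 4-chlorophenyl member carries a 4-chlorophenyl ring. On the left-hand side of each reaction stands an open-chain cation, whose central carbon holds the formal positive charge, the exchanged group and two vinyl arms. One arm is made of C7 and C4, the other of C2 and C5. On the right-hand side stands a cation with a five-membered carbon ring. Its ring atoms are the central carbon, C2, C5, C4 and C7; the formal positive charge is on C7, and the central carbon has a double bond to C2. The right-hand side has one new bond, C4-C5, which joins the ends of the two arms. C4-C7 drops to a single bond, and C2-C5 drops to a single bond. The exchanged group stands on the central carbon on both sides. That carbon is bonded to C2 and C7 on both sides, and C4 and C5 are one bond further on from those two atoms.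

What is compared throughout is the electronic reaction energy in the gas phase; two reaction energies within 1.0 kcal/mol of each other are too close to call; otherwise the more negative one is named as the lower; one definition serves both members: right-hand side less left-hand side, taken between the reactant and the product, each at its lowest located minimum; the structures of reactants and products were optimised once, at B3LYP-D3(BJ)/def2-SVP, and both levels use them.

The tert-butyl member has a reaction energy of -20.4 kcal/mol at B3LYP/def2-SVP, the 4-chlorophenyl member one of -8.5 kcal/mol, so that the tert-butyl member lies 11.9 kcal/mol lower.

The tert-butyl member's reaction energy at B3LYP-D3(BJ)/def2-SVP amounts to -19.5 kcal/mol, the 4-chlorophenyl member's to -7.8 kcal/mol: a difference of 11.7 kcal/mol, and the tert-butyl member lies lower.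

Subtracting the tert-butyl member's reaction energy from the 4-chlorophenyl member's gives the energy of a formal exchange: the 4-chlorophenyl member's reaction forwards, the tert-butyl member's backwards.

The tert-butyl member's reaction energy shifts by +0.9 kcal/mol between B3LYP/def2-SVP and B3LYP-D3(BJ)/def2-SVP; the 4-chlorophenyl member's shifts by +0.7 kcal/mol; the difference reads +11.9 kcal/mol at B3LYP/def2-SVP and +11.7 kcal/mol at B3LYP-D3(BJ)/def2-SVP and so changes by 0.2 kcal/mol.

For 44 pairs from 31 reactions of the class, the median sizes are 0.7 kcal/mol for the shift of a reaction energy and 0.4 kcal/mol for the change of a difference; in eight pairs out of ten the change stays at 0.8 kcal/mol or less; a lower member is named at B3LYP/def2-SVP in 42 pairs; at B3LYP-D3(BJ)/def2-SVP that member stays lower in 42, gives way in none, and the call is too close in none; this pair is part of that count.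

On a further pair from this class, carry the difference at B3LYP/def2-SVP over unchanged; eight times out of ten the difference at B3LYP-D3(BJ)/def2-SVP lies within 0.8 kcal/mol of that; of the 42 ranked pairs the ranking survives in 42; single reaction energies are shifted more, but less than twice as much: 0.7 kcal/mol against 0.4 kcal/mol in the median; what is measured is the change of level, not the error of either level.

For this pair the rule is off by 0.2 kcal/mol, a miss within the 0.8 kcal/mol that covers eight pairs in ten; the ranking is the same both times: the tert-butyl member lies lower at B3LYP/def2-SVP and at B3LYP-D3(BJ)/def2-SVP.

How often such an estimate holds was counted on some computed cases of the class; for further cases it may hold less often.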